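How far does the barrier of a step like this one move between two kinds of calculation, and what do I allow for on the next step of its class?

Let us start with the groups on the reacting atoms, as the drawing gives them: `C/[N+:1]([CH2-:5])=[CH:9]/C#N.CC(=O)N[CH:4]=[CH2:2]>>CC(=O)N[C@H:4]1[CH2:5][N:1](C)[C@@H:9](C#N)[CH2:2]1`. The step drawn here, read from left to right, is a 1,3-dipolar cycloaddition of an azomethine ylide to an alkene.

Take the ylide on its own, `C/[N+:1]([CH2-:5])=[CH:9]/C#N`, and walk along its chain of three atoms: C5, N1 and C9. C5 is a methylene end with two hydrogens and a formal negative charge. N1, in the middle of the chain, bears the formal positive charge and a methyl group, and it has a double bond to C9. C9, at the other end of the chain, has one hydrogen and the cyano group.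

Now the alkene, `CC(=O)N[CH:4]=[CH2:2]`. It has one substituent. C2 is a methylene end with two hydrogens and nothing else. C4 has one hydrogen and the nitrogen of an acetylamino group, so the amide nitrogen sits directly on a reacting carbon.

Next, match the ends of the two molecules. Two bonds form in this step. C9-C2 joins the carbon with the cyano group to the methylene end of the alkene. C5-C4 joins the methylene end of the ylide to the carbon with the acetylamino group. The C2-C4 bond drops to a single bond.

What is new in the product, `CC(=O)N[C@H:4]1[CH2:5][N:1](C)[C@@H:9](C#N)[CH2:2]1`, is a five-membered ring of N1, C9, C2, C4 and C5. N1 now bears no formal charge and has three single bonds, to the methyl group, C5 and C9. C4 and C9 are each drawn as stereocentres, with the acetylamino group and the cyano group respectively.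

The geometries come from B3LYP-D3(BJ)/def2-SVP; the barriers, electronic energies in the gas phase, count from the complex of the two partners. At B3LYP-D3(BJ)/def2-SVP the saddle point lies 0.5 kcal/mol below the separated molecules and above the complex to which they first bind, 12.6 kcal/mol below them: the barriers here count from that complex. Keep basis-set superposition in mind: with a double-zeta basis, partners that sit close use each other's basis functions, so the complex and the saddle point both come out a few kcal/mol too low relative to the separated molecules. This step's barrier is 12.1 kcal/mol at B3LYP-D3(BJ)/def2-SVP and 12.5 kcal/mol at ωB97M-V/def2-TZVP: it moves by +0.4 kcal/mol. Among the 308 steps of its class computed alike the median move is +1.5 kcal/mol; between +0.4 kcal/mol and +2.5 kcal/mol lie eight of ten: this step lies at the lower edge of that span. A next step of this class computed alike: its barrier at B3LYP-D3(BJ)/def2-SVP plus the class's median, give or take 1.1 kcal/mol, is what to expect at ωB97M-V/def2-TZVP: it held in eight of ten or more of these steps. For this step too the sum came within the allowance: 13.6 kcal/mol, 1.1 kcal/mol from its barrier at ωB97M-V/def2-TZVP; taken as it is, the barrier at B3LYP-D3(BJ)/def2-SVP misses that at ωB97M-V/def2-TZVP by 0.4 kcal/mol; this step is itself among the 308 steps counted.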